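`N#CC[CH2:8][C:1][Cl:7]`

A: H8-C1 has to form and H8-C8 has to break. The step as drawn is `N#CC[CH2:8][C:1][Cl:7]>>N#CC/[CH:8]=[CH:1]/[Cl:7]`.

B: Walk me through the left side. What does C1 carry there, and what does C8 carry?

A: C1 is bonded to two atoms, Cl7 and C8, and carries no hydrogen. C8 carries H8, a second hydrogen and a methylene group, and that methylene group carries the cyano group.

B: And the right side?

A: The former H8 stands on C1, which keeps Cl7. C8 keeps its second hydrogen and its methylene group. C1 and C8 stay bonded on both sides of the arrow, and C8-C1 rises to a double bond.

B: So H8 is bonded to C8 alone on the left and to C1 alone on the right, and these two carbons are neighbours. What name does the step carry?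

A: The step drawn here, read from left to right, is a 1,2-shift of hydrogen in a singlet carbene.

B: Which conventions do the numbers use?

A: Energies are given in electronic energy at B3LYP-D3(BJ)/def2-SVP in the gas phase, unless something else is named, and a barrier is counted from the minimum at the reactant end of the path. By bond order is meant the Wiberg bond order in the IAO basis, by charge the IAO charge.

B: Take H8 itself, with C1 on one side and C8 on the other. Where does it stand close to the start of the stretch in which H8-C1 and H8-C8 change?

A: At 2% of the stretch of the path in which the bonds change the electronic energy at B3LYP-D3(BJ)/def2-SVP in the gas phase is 2.6 kcal/mol above the minimum at the reactant end of the path, with H8-C1 at 1.83 Å (bond order 0.10), H8-C8 at 1.13 Å (0.82).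

B: Keep to H8, C1 and C8. Where on the path does the transition state lie?

A: The transition state comes at 53% of the stretch of the path in which the bonds change.

B: And how far have the bond changes come at that transition state?

A: Judged by how far the bond changes have come at the transition state, 47% on average (under 40% early, over 60% late), the transition state is central; the per cent of the stretch says where it lies on the way, which is another measure. Along the path the bonds change in one stage.

B: How high is the barrier that the carbene with H8 on C8 has to pass?

A: The calculation gives a 12.1 kcal/mol barrier in electronic energy above the minimum at the reactant end of the path at B3LYP-D3(BJ)/def2-SVP in the gas phase. Beside it stands an 11.7 kcal/mol barrier in electronic energy above the minimum at the reactant end of the path at ωB97M-V/def2-TZVP//B3LYP-D3(BJ)/def2-SVP in the gas phase.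

B: Back to H8, then, beyond the transition state. How do H8-C1 and H8-C8 stand at a point on that side?

A: At 72% of the stretch of the path in which the bonds change the electronic energy at B3LYP-D3(BJ)/def2-SVP in the gas phase is 5.8 kcal/mol above the minimum at the reactant end of the path, with H8-C1 at 1.21 Å (bond order 0.71), H8-C8 at 1.50 Å (0.21). The point at 72% of that stretch is not the path's end: its energy stands 65.8 kcal/mol above the minimum at the product end of the path. The step as drawn carries a reaction energy of -60.0 kcal/mol in electronic energy between the minima at the two ends of the path at B3LYP-D3(BJ)/def2-SVP in the gas phase.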